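`C[C:9](C)=[N+:2]([O-])[O-].CC(C)(F)[CH:3]=[O:7]`

The bond that has to be made is C9-C3, and no bond has to be broken outright: `C[C:9](C)=[N+:2]([O-])[O-].CC(C)(F)[CH:3]=[O:7]>>CC(C)(F)[C@@H:3]([C:9](C)(C)[N+:2](=O)[O-])[O-:7]`. C9 carries two methyl groups and is doubly bonded to N2. N2 bears a formal positive charge and two oxygens with a formal negative charge each, so this partner carries one negative charge overall. C3 is the aldehyde carbon: it holds a hydrogen, is doubly bonded to O7, and is joined to a carbon with a fluorine and two methyl groups.

On the way to the drawn product, C9-N2 drops to a single bond. C3-O7 drops to a single bond as well. In the product, C9 holds two methyl groups, N2 and C3, and C3 holds a hydrogen, O7, C9 and the fluorine-bearing carbon. A formal negative charge now stands on O7, and N2 keeps its positive charge between one doubly bonded oxygen and one singly bonded, negatively charged oxygen.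

The step drawn here, read from left to right, is an addition of a nitronate to an aldehyde, the carbon-carbon step of the Henry reaction.

Energies and bond orders along the path come next. Unless the sentence names something else, read every energy as electronic energy at B3LYP-D3(BJ)/ma-def2-SVP (with p functions on hydrogen) in a conductor-like polarizable continuum model of dimethyl sulfoxide and every barrier as measured from the complex of the two partners; the geometries were optimised in that medium too. Charges are IAO charges and bond orders are Wiberg bond orders in the IAO basis. The path has a single stage.

How far apart do C9 and C3 stand, and at what energy, at a point on the lower part of the climb? 23% of the way along the stretch of the path in which the bonds change, the electronic energy at B3LYP-D3(BJ)/ma-def2-SVP (with p functions on hydrogen) in a conductor-like polarizable continuum model of dimethyl sulfoxide lies 2.5 kcal/mol above the complex of the two partners; C9-C3 measures 2.63 Å (bond order 0.09).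

At what point of the stretch is C9-C3 half changed? C9-C3 is half changed at 71% of the stretch of the path in which the bonds change.

Where does the transition state lie? The transition state is reached at 74% of that stretch.

How far has the bond change come at that transition state? Judged by how far the bond change has come at the transition state, 56% (under 40% early, over 60% late), the transition state is central; the per cent of the stretch says where it lies on the way, which is another measure.

How high is the transition state? In the calculation, the climb comes out as a barrier of 5.9 kcal/mol in electronic energy above the complex of the two partners at B3LYP-D3(BJ)/ma-def2-SVP (with p functions on hydrogen) in a conductor-like polarizable continuum model of dimethyl sulfoxide. Beside it stands a barrier of 7.3 kcal/mol in electronic energy above the complex of the two partners at ωB97M-V/def2-TZVP//B3LYP-D3(BJ)/ma-def2-SVP (with p functions on hydrogen) in a conductor-like polarizable continuum model of dimethyl sulfoxide.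

Past the transition state, what are the length and bond order of C9-C3, and the energy, close to the far edge of the stretch? 99% of the way along the stretch of the path in which the bonds change, the electronic energy at B3LYP-D3(BJ)/ma-def2-SVP (with p functions on hydrogen) in a conductor-like polarizable continuum model of dimethyl sulfoxide lies 3.2 kcal/mol above the complex of the two partners; C9-C3 measures 1.71 Å (bond order 0.78). For the step as a whole, the calculation gives a 2.3 kcal/mol reaction energy in electronic energy between the minima at the two ends of the path at B3LYP-D3(BJ)/ma-def2-SVP (with p functions on hydrogen) in a conductor-like polarizable continuum model of dimethyl sulfoxide.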